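Start with what you can read off the drawing, and start with the substituents. Here is the reaction, with its reacting atoms labelled: `Clc1ccccc1-[n:3]1[n:4][n:9][c:5](-c2ccccc2)[n:6]1>>Clc1ccccc1[N-:3][N+:6]#[C:5]c1ccccc1.[N:4]#[N:9]`. What sits on those atoms? N3 carries an aryl group, a benzene ring with a chlorine on the ortho carbon, the ring carbon right next to the one bonded to N3. C5 carries a phenyl group with no substituent of its own. N4, N9 and N6 carry no group at all. The chlorine itself is bonded to no reacting atom. So the ring bears its two groups on N3 and C5, and N6 stands between those two atoms. The step drawn here, read from left to right, is a loss of dinitrogen from a 2,5-disubstituted tetrazole to a nitrile imine.

Now walk round the ring of the tetrazole with me. It has five members, four nitrogens and one carbon, in the sequence N3, N4, N9, C5, N6, and then back to N3. Which bonds have to go? Compare the two sides of the arrow. N4 and N9 stand in the ring on the left and make up the dinitrogen on the right, so each of them must part from the rest of the ring. Two bonds break: C5-N9 and N3-N4. Does any new bond form between atoms that were apart? None does; the ring simply opens at those two places.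

What stays? N3 and N6 are bonded on both sides of the arrow, C5 and N6 are bonded on both sides, and each substituent stays on its atom. The chain that remains runs from the chlorinated aryl group through N3, N6 and C5 to the phenyl group. You find it drawn with a negative formal charge on N3, a positive formal charge on N6 and a triple bond between N6 and C5. The second product is the small molecule of N4 and N9, also drawn with a triple bond.

So you have the tetrazole at one end of the path, and the open chain with dinitrogen at the other. Two bonds break in this one step. How far have they come at the saddle point, and where does this step stand among its like?

How far a bond has come means the share that it has made of its change in Wiberg bond order between the path's two ends; energies are electronic, at B3LYP-D3(BJ)/def2-SVP, in the gas phase, counted from the minimum at the reactant end of the path. The step has a barrier of 34.4 kcal/mol and a reaction energy of +14.2 kcal/mol. At the saddle point C5-N9 measures 1.76 Å (bond order 0.54) and N3-N4 measures 2.24 Å (bond order 0.27). The 74 steps of its class, computed alike, have a median of 68% for how far the two breaking bonds have come at the saddle point, and eight of ten lie between 67% and 71%; here it is 69% on the mean: this step lies inside that span. Cut in two at their median reaction energy, +20.4 kcal/mol, these steps stand so: the less uphill half has its saddle points at a median of 68%, the other half at 69%: within a point of each other: in this class the two halves do not part; this step is of the less uphill half. Beside two other classes computed alike, from the most downhill on, each with its median reaction energy and the median of how far the bonds have come at its saddle points: a 1,3-dipolar cycloaddition of a nitrile oxide to an alkyne, 118 steps: -76.2 kcal/mol, 18%; a six-electron ring closure of a dienylketene to a cyclohexa-2,4-dienone, 94 steps: -28.2 kcal/mol, 28%; this step's class, 74 steps: +20.4 kcal/mol, 68%. On a next step of this step's class allow for 3 points to either side of the class's median: eight of ten or more of its steps lie within that.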